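What does "the barrier" of this step mean, when one saddle point can be quoted with several numbers?

Start with the drawing: `CC(=O)[CH:7]=[N+:2]=[N-:6].CCC[C:4]#[C:1]C>>CCC[C:4]1=[C:1](C)[C@H:7](C(C)=O)[N:2]=[N:6]1`. On the diazo side, C7 carries an acetyl group and one hydrogen, and it is bonded to N2, which is bonded to the terminal N6. On the alkyne side, C1 carries a methyl group and C4 carries a propyl group. As drawn, from left to right, this step is a 1,3-dipolar cycloaddition of a diazo compound to an alkyne. Two bonds form, C7-C1 and N6-C4, so a ring of five atoms closes, and C7-N2 drops to a single bond while C1-C4 drops from a triple to a double bond.

From these structures one would expect the acetyl group to pull electron density out of the diazo unit and make it a weaker nucleophile. The forecaster reasoned that neither frontier-orbital pairing would be especially favourable. Substituents on C7, C1 and C4 should add to the climb as well. For the reaction energy, the forecaster reasoned that two strong sigma bonds would replace weaker pi bonding. It argued that the lost conjugation of the ketone would pay back part of that gain.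

Now we need a convention for the count. Here the level is ωB97M-V/def2-TZVP//B3LYP-D3(BJ)/def2-SVP in the gas phase, energies are told in electronic energy and a barrier is measured from the separated molecules, save where something else is named. The calculation gives a 20.1 kcal/mol barrier above the separated molecules, in electronic energy at ωB97M-V/def2-TZVP//B3LYP-D3(BJ)/def2-SVP in the gas phase. On this climb, the blind forecast of 22.0 kcal/mol for the barrier in electronic energy above the separated molecules at ωB97M-V/def2-TZVP//B3LYP-D3(BJ)/def2-SVP in the gas phase turned out 1.9 kcal/mol too high, which counts as a hit.

Where does the count begin? Two partners can start far apart, or from the complex they form. The same saddle point also carries a 25.5 kcal/mol barrier above the complex of the two partners, in electronic energy at ωB97M-V/def2-TZVP//B3LYP-D3(BJ)/def2-SVP in the gas phase. The distance between the two zeros has its own number. Counted from the complex of the two partners the barrier in electronic energy at B3LYP-D3(BJ)/def2-SVP in the gas phase is 6.9 kcal/mol higher than counted from the separated molecules. The depth of the complex is no sharp number here: in a double-zeta basis close partners borrow each other's basis functions, and that lowers both the complex and the transition state by a few kcal/mol against the separated molecules.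

Next, keep the structures and change the method of scoring them. On the geometries optimised at B3LYP-D3(BJ)/def2-SVP, the saddle point's and those of the minima on both sides, the barrier in electronic energy above the separated molecules in the gas phase comes to 16.0 kcal/mol at B3LYP-D3(BJ)/def2-SVP, 18.3 kcal/mol at M06-2X/6-31G(d), 15.6 kcal/mol at PBE0-D3(BJ)/def2-SVP, 18.2 kcal/mol at PBE0-D3(BJ)/def2-TZVP and 20.1 kcal/mol at ωB97M-V/def2-TZVP. Each of these can be set against the geometry's own value. To begin with, going from B3LYP-D3(BJ)/def2-SVP to M06-2X/6-31G(d)//B3LYP-D3(BJ)/def2-SVP, in electronic energy in the gas phase, raises the barrier, counted from the separated molecules, by 2.3 kcal/mol. In the next comparison, going from B3LYP-D3(BJ)/def2-SVP to PBE0-D3(BJ)/def2-SVP//B3LYP-D3(BJ)/def2-SVP, in electronic energy in the gas phase, moves the barrier, counted from the separated molecules, by 0.4 kcal/mol: the two values count as about the same. The third comparison is this one: going from B3LYP-D3(BJ)/def2-SVP to PBE0-D3(BJ)/def2-TZVP//B3LYP-D3(BJ)/def2-SVP, in electronic energy in the gas phase, raises the barrier, counted from the separated molecules, by 2.2 kcal/mol.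

One more change remains. Here, going from the gas phase to a conductor-like polarizable continuum model of toluene at B3LYP-D3(BJ)/def2-SVP, in electronic energy, raises the barrier, counted from the separated molecules, by 1.7 kcal/mol, and going from the gas phase to the SMD (solvation model based on density) continuum model of toluene at B3LYP-D3(BJ)/def2-SVP, in electronic energy, raises the barrier, counted from the separated molecules, by 2.0 kcal/mol. For acetonitrile, going from the gas phase to a conductor-like polarizable continuum model of acetonitrile at B3LYP-D3(BJ)/def2-SVP, in electronic energy, raises the barrier, counted from the separated molecules, by 3.2 kcal/mol, and going from the gas phase to the SMD (solvation model based on density) continuum model of acetonitrile at B3LYP-D3(BJ)/def2-SVP, in electronic energy, raises the barrier, counted from the separated molecules, by 3.2 kcal/mol.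

That leaves the place where the step leads. The path ends with a -43.4 kcal/mol reaction energy between the minima at the two ends of the path, in electronic energy at ωB97M-V/def2-TZVP//B3LYP-D3(BJ)/def2-SVP in the gas phase. The same two minima show a -39.4 kcal/mol reaction energy between the minima at the two ends of the path, in electronic energy at B3LYP-D3(BJ)/def2-SVP in the gas phase. The two sides, taken apart, show a -49.5 kcal/mol reaction energy between the separate, relaxed molecules of the two sides, in electronic energy at ωB97M-V/def2-TZVP//B3LYP-D3(BJ)/def2-SVP in the gas phase. The blind forecast of -45.0 kcal/mol for the reaction energy in electronic energy between the separate, relaxed molecules of the two sides at ωB97M-V/def2-TZVP//B3LYP-D3(BJ)/def2-SVP in the gas phase turned out 4.5 kcal/mol too high.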